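`COC(=O)[N-:4][N+:6](C)=[CH2:2].Br[C:5]#[CH:9]>>COC(=O)[N:4]1[N:6](C)[CH2:2][C:5](Br)=[CH:9]1`

`C[N+:6](=[CH2:2])[N-:4]C(=O)C(F)(F)F.Br[C:5]#[CH:9]>>C[N:6]1[CH2:2][C:5](Br)=[CH:9][N:4]1C(=O)C(F)(F)F`

The two reactions drawn here belong to one class: read from left to right, each is a 1,3-dipolar cycloaddition of an azomethine imine to an alkyne.

Both the methoxy member and the trifluoromethyl member take the same alkyne, with bromine on C5 and hydrogen on C9, and both start from an azomethine imine with the same core. Its methylene carbon, C2, is doubly bonded to N6, which carries a methyl group and the formal positive charge. N6 is singly bonded to N4, which carries the formal negative charge and an acyl group. In both reactions two bonds form, C2-C5 and N4-C9, and none breaks. C2-N6 drops to a single bond, and C5-C9, drawn triple in the alkyne, is drawn double in the product. The one group that is changed is the substituent on the carbonyl carbon of the acyl group: methoxy in the methoxy member, trifluoromethyl in the trifluoromethyl member. That group stands on no reacting atom and next to none: it is bonded to the carbonyl carbon, and the carbonyl carbon is bonded to N4, an atom that gains a bond. Each product is neutral and holds a five-membered ring of two nitrogens and three carbons. Round the ring, N4 is bonded to N6, N6 to C2, C2 to C5, C5 to C9 and C9 to N4. Bromine stays on C5, the methyl group on N6 and the acyl group on N4.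

The energies at both levels rest on the geometries optimised at B3LYP-D3(BJ)/def2-SVP; either member's barrier starts from the separated molecules; every barrier below is an electronic energy in the gas phase; which barrier is the lower is said only for gaps over 1.0 kcal/mol.

At M06-2X/def2-TZVP, the methoxy member has a barrier of 7.3 kcal/mol and the trifluoromethyl member one of 13.5 kcal/mol; the gap is 6.2 kcal/mol, and the lower barrier is the methoxy member's.

The methoxy member comes to a barrier of 5.9 kcal/mol at ωB97M-V/def2-TZVP, the trifluoromethyl member to one of 12.4 kcal/mol, a gap of 6.5 kcal/mol with the methoxy member as the lower.

From M06-2X/def2-TZVP to ωB97M-V/def2-TZVP the methoxy member's barrier moves by -1.4 kcal/mol and the trifluoromethyl member's by -1.1 kcal/mol; taken as the trifluoromethyl member's barrier less the methoxy member's, the gap is +6.2 kcal/mol at M06-2X/def2-TZVP and +6.5 kcal/mol at ωB97M-V/def2-TZVP, a move of 0.3 kcal/mol.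

Among 79 counted pairs that 92 reactions of the class form, the same change of level moves a barrier by 0.9 kcal/mol in the median and a pair's gap by 0.2 kcal/mol, sizes without sign; eight of ten gaps move by 0.3 kcal/mol or less; where the gap is called at M06-2X/def2-TZVP, in 59 pairs, the order holds at ωB97M-V/def2-TZVP in 59, turns in none and is too close to call in none; this pair is among those counted.

Should a further pair of this class come up, the gap at ωB97M-V/def2-TZVP is usually found within 0.3 kcal/mol of the gap at M06-2X/def2-TZVP; against a gap's 0.2 kcal/mol, a barrier's own median move is 0.9 kcal/mol: twice as much or more; the 0.3 kcal/mol comes from the spread of the gaps' moves and says nothing of the error of either level.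

This pair's own move of the gap, 0.3 kcal/mol, lies within the 0.3 kcal/mol that covers eight cases of ten; the pair's order holds: the methoxy member has the lower barrier at M06-2X/def2-TZVP and at ωB97M-V/def2-TZVP.

How often such an estimate holds was counted on some computed cases of the class; for further cases it may hold less often.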